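Which bonds change in `NC(=O)[C:3](=O)[CH2:2][CH2:4][CH3:7]>>[CH2:2]=[CH2:4].NC(=O)[C:3](=O)[CH3:7]`, and what does the barrier of this step say for a further step of its class? The reacting atoms are four carbons in an unbranched row: C3 is a ketone carbon that also bears the carbon of the amide group, C2 and C4 are methylenes, and C7 is the terminal methyl carbon of `[CH3:7][CH2:4][CH2:2][C:3](=O)C(N)=O`. In this step a carbon-carbon bond forms, two carbon-carbon bonds break and a carbon-carbon single bond becomes a double bond; the steps of its class, steps that start from one molecule, taken from two public data sets and computed anew, all share this pattern of bonds between the same elements. The sorting looks at the changing bonds and at which of them share an atom, at nothing beyond in the molecule; the members hold up to 10 non-hydrogen atoms. The reactant is an open chain of five carbons, with the amide group at one end and C7 at the other. Of the four reacting atoms, C3 alone bears oxygen, its ketone oxygen, and the amide nitrogen stands one carbon away from it. C2 carries two hydrogens and stands between C3 and C4; C4 carries two hydrogens and stands between C2 and C7; C7 carries three hydrogens. C2-C3 breaks, which parts the ketone carbon from the chain. C4-C7 breaks, which parts the methyl carbon from C4. C7-C3 forms, a new bond between the two ends of the row. C2-C4 rises to a double bond. At the saddle point C3, C2, C4 and C7 form a ring of four atoms. Two molecules result: `[CH2:2]=[CH2:4]`, ethene, whose double bond joins C2 and C4, each now a methylene end, and `[CH3:7][C:3](=O)C(N)=O`, in which C3 bears the methyl carbon C7. Measured from the minimum at the reactant end of the path, the two barriers share one level, B3LYP-D3(BJ)/def2-SVP, which also gave geometries and harmonic frequencies; the gas counts as ideal, 1 atm, 298.15 K; in this class one molecule passes through the saddle point. A free energy of activation holds more than the electronic barrier: the changes in zero-point energy and thermal enthalpy, and the entropy change times minus the temperature. This step's barrier is 90.2 kcal/mol in electronic energy and 88.8 kcal/mol in free energy: a correction of -1.4 kcal/mol. Over 406 counted steps of the class: a median correction of -2.1 kcal/mol, -3.5 kcal/mol to -1.0 kcal/mol for four in five; this step's correction lies inside that range. With 2.1 kcal/mol taken off, the electronic barrier met the barrier in free energy within 1.4 kcal/mol in at least four of five counted steps; the same serves for a further step of the class. 90.2 kcal/mol less 2.1 kcal/mol leaves 88.1 kcal/mol; computed: 88.8 kcal/mol; the gap, 0.7 kcal/mol, lies inside the margin.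

How often such an estimate holds was counted on some computed cases of the class; for further cases it may hold less often.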